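`CC(=O)[N-:8][N+:3](C)=[CH2:4].COC(=O)O[CH:6]=[CH2:2]`

Which bonds have to be made and which broken among C4, C6, N8, C2 and N3? Read them off the reaction as drawn: `CC(=O)[N-:8][N+:3](C)=[CH2:4].COC(=O)O[CH:6]=[CH2:2]>>COC(=O)O[C@H:6]1[CH2:4][N:3](C)[N:8](C(C)=O)[CH2:2]1`. As drawn, from left to right, this step is a 1,3-dipolar cycloaddition of an azomethine imine to an alkene. Which bonds are made? C4-C6 forms, and N8-C2 forms. What is given up? Nothing is severed outright here: C4-N3 drops to a single bond, and C6-C2 drops to a single bond. Now look at the molecules, one at a time. The azomethine imine is a chain of three atoms, C4, N3 and N8. C4 is a methylene end, double-bonded to N3; N3 carries a methyl group and a formal positive charge; N8 carries an acetyl group and a formal negative charge. What about the alkene? Its C6 holds one hydrogen and the oxygen of a methoxycarbonyloxy group, and its C2 is a methylene end. What do you get? A neutral five-membered ring, closed through C6, C4, N3, N8 and C2. In that ring C6 is a stereocentre, drawn as one configuration, and N3 and N8 bear no formal charge. The zero of every barrier is the separated molecules; the geometries are those optimised in the gas phase, and a solvent model enters by single-point energies on them; one level serves throughout, B3LYP-D3(BJ)/def2-SVP, and the energies are electronic. From the gas phase to a conductor-like polarizable continuum model of acetonitrile this step's barrier goes from 5.9 kcal/mol to 8.4 kcal/mol: the change of medium shifts the barrier by +2.5 kcal/mol. In the class as counted, 221 steps, the shifts centre on a median of +3.0 kcal/mol, with eight of ten inside +1.4 kcal/mol to +5.1 kcal/mol; this step, itself counted, lies within that span. Should a further step of the class come up, the class's rule gives that step's barrier in the conductor-like model of acetonitrile as the one in the gas phase plus 3.0 kcal/mol, the margin being 2.1 kcal/mol (so far does the span reach from its median); no error of a continuum model is in that margin, only the spread of the shift; at 2.1 kcal/mol the margin is over half of the median's 3.0 kcal/mol: the rule says which way the barrier shifts rather than how far. Taking this step as the case, 5.9 kcal/mol plus 3.0 kcal/mol is 8.9 kcal/mol, beside 8.4 kcal/mol computed in the conductor-like model of acetonitrile, and that leaves 0.5 kcal/mol, inside the margin; the barrier in the gas phase, left as it is, lies 2.5 kcal/mol from the value computed in the conductor-like model of acetonitrile.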